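`C/[N+:6]([CH2-:7])=[CH:1]\C#N.C[C:3](C=O)=[CH2:8]>>C[N:6]1[CH2:7][CH2:8][C@@:3](C)(C=O)[C@H:1]1C#N`

`C/[N+:6]([CH2-:7])=[CH:1]\C#N.CC(=O)[C:3](C)=[CH2:8]>>CC(=O)[C@:3]1(C)[C@H:1](C#N)[N:6](C)[CH2:7][CH2:8]1`

The pair shown is made of two reactions of a single class: from left to right as drawn, a 1,3-dipolar cycloaddition of an azomethine ylide to an alkene each time.

The same azomethine ylide stands on the left-hand side of both reactions: N6 carries a methyl group, a double bond to C1 and a single bond to the methylene end C7, with the positive formal charge on N6 and the negative one on C7, and C1 bears the cyano group. Its partner on that side is an alkene whose terminal methylene carbon C8 is doubly bonded to C3. C3 carries a methyl group and the one group that differs: a formyl group in the formyl member, an acetyl group in the acetyl member. The right-hand side of each reaction is a single neutral molecule with a five-membered ring of N6, C7, C8, C3 and C1. That ring holds two bonds absent on the left-hand side, C1-C3 and C7-C8. C3-C8 drops to a single bond, and the carbon-nitrogen double bond of the ylide is gone, with a single bond in its place. On the left-hand side the changed group stands on the alkene carbon C3, on the right-hand side on the ring carbon C3: on each side, directly on an atom whose bonds change.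

Reaction energies are ranked with their signs, the more negative being the lower, and not ranked at 1.0 kcal/mol or less apart; neither the kind of energy nor the level changes: each number is an electronic reaction energy at B3LYP-D3(BJ)/def2-SVP; both reaction energies are defined alike: the difference between the separate, relaxed molecules of the two sides, with the left-hand side subtracted; structures are not part of the comparison: reactants and products are the gas-phase ones in both media.

Taken in the gas phase, the reaction energy is -51.0 kcal/mol in the formyl member's case and -53.1 kcal/mol in the acetyl member's, so that the acetyl member lies 2.1 kcal/mol lower.

In a conductor-like polarizable continuum model of acetonitrile the formyl member shows a reaction energy of -45.7 kcal/mol, the acetyl member one of -47.9 kcal/mol; the acetyl member's reaction energy is the lower of the two, by 2.2 kcal/mol.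

Run the acetyl member's reaction forwards and the formyl member's backwards, on paper: the energy of that exchange is the acetyl member's reaction energy less the formyl member's.

As the medium changes, the formyl member's reaction energy shifts by +5.3 kcal/mol, the acetyl member's by +5.2 kcal/mol; the difference was -2.1 kcal/mol and becomes -2.2 kcal/mol: a change of 0.1 kcal/mol.

From 354 reactions of this class 381 pairs were formed and counted: by size, reaction energies shift by 4.3 kcal/mol in the median and differences change by 0.5 kcal/mol; eight in ten differences change by no more than 1.0 kcal/mol; for the 298 pairs that can be ranked in the gas phase, the ranking in the conductor-like model of acetonitrile is the same in 280, reversed in none and too close to call in 18; this pair is part of that count.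

If the pair is a new one of this class, take the difference as it stands in the gas phase and use that value in the conductor-like model of acetonitrile: eight pairs out of ten stay within 1.0 kcal/mol; the ranking is kept in 280 of 298 ranked pairs; one reaction energy alone shifts by 4.3 kcal/mol in the median, at least double the 0.5 kcal/mol of a difference; the counts compare one setting with the other and give no verdict on the continuum model.

The rule, applied to this pair, misses by 0.1 kcal/mol, within the 1.0 kcal/mol allowed; the ranking is the same both times: the acetyl member lies lower in the gas phase and in the conductor-like model of acetonitrile.

How often such an estimate holds was counted on some computed cases of the class; for further cases it may hold less often.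

On the same geometries the more reliable ωB97M-V/def2-TZVP gives gas-phase reaction energies of -59.4 kcal/mol for the formyl member and -61.1 kcal/mol for the acetyl member.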